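Groups at the reacting atoms, as drawn: in the nitrile sulfide `c1ccc([C:8]#[N+:5][S-:7])cc1` a phenyl group sits on C8, and C8 is triply bonded to N5, which holds S7 at its other end. The drawing puts the plus charge on N5 and the minus charge on S7. In the alkyne `C[C:1]#[C:2]c1cccnc1` the triple bond runs from C1 to C2, a methyl group sits on C1, and a pyridine ring sits on C2, attached through a ring carbon one atom removed from the ring nitrogen. Neither alkyne carbon carries a hydrogen. The product is `C[c:1]1[c:8](-c2ccccc2)[n:5][s:7][c:2]1-c1cccnc1`.

As drawn, from left to right, this step is a 1,3-dipolar cycloaddition of a nitrile sulfide to an alkyne.

Now the bookkeeping, for when I come back to this. Two bonds form, both between the partners: C8-C1 and S7-C2. Nothing breaks as drawn. The carbon end of the nitrile sulfide goes to the alkyne carbon with the methyl group, and the sulfur end goes to the alkyne carbon with the pyridine ring. N5 gains no new partner: its two neighbours are C8 and S7 on both sides of the arrow. Written with alternating double bonds, the product has C8-N5 and C1-C2 as double bonds, and each of these two is drawn as a triple bond on the left. The formal charges of the nitrile sulfide are gone from the product as drawn.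

Going round the product, the five ring atoms are C1, C8, N5, S7 and C2, and C2 joins back to C1. Every group stays on the carbon that brought it: methyl on C1, phenyl on C8, the pyridine ring on C2. So the methyl and phenyl groups end up on neighbouring ring carbons, and the pyridine ring ends up on the ring carbon bonded to sulfur. N5 and S7 carry no group in the product.

A bond's progress is the share made of its change in Wiberg bond order from end to end of the path; the energies, electronic, in the gas phase, at B3LYP-D3(BJ)/def2-SVP, count from the complex of the two partners. The step has a barrier of 20.4 kcal/mol and a reaction energy of -64.1 kcal/mol. At the saddle point C8-C1 measures 2.30 Å (bond order 0.24) and S7-C2 measures 2.72 Å (bond order 0.21). At the saddle point the two forming bonds have come 19% of their way on the mean; its class, 205 steps computed alike, has a median of 18%, with eight of ten from 16% to 20%: this step lies at the upper edge of that span, within a point of its end. Cut in two at their median reaction energy, -75.4 kcal/mol, these steps part so: the more downhill half has its saddle points at a median of 17%, the other half at 19%: in this class the bonds have come less far at the saddle points of the more downhill steps; this step is of the less downhill half. Its class beside two others computed alike, in the order of their median reaction energies; each gives that median and the median of how far the bonds have come at the saddle points: this step's own class, 205 steps: -75.4 kcal/mol, 18%; 165 steps of the kind a hetero-Diels-Alder reaction of a heterodiene with an alkene: -29.0 kcal/mol, 35%; 90 steps of the kind a retro-Diels-Alder loss of an alkyne from a 7-oxanorbornadiene to a furan: +11.2 kcal/mol, 60%. Eight of ten or more of the steps of this step's class keep within 2 points of its median; allow for as much on a next step of the class; less far the more downhill that next step is. On the same geometries the more reliable ωB97M-V/def2-TZVP gives this step a reaction energy of -73.7 kcal/mol. At ωB97M-V/def2-TZVP the median reaction energy for this step's class would be about -83 kcal/mol in place of -75.4 kcal/mol.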